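To find the bonds that have to be made and broken, named by their atom labels, you start from the reaction as drawn: `[cH:9]1[cH:4][n:8][n:6][cH:2][n:1]1.CS[C:3](C)=[CH2:5]>>CS[C@:3]1(C)[C@H:4]2[CH:9]=[N:1][C@H:2]([N:6]=[N:8]2)[CH2:5]1`. As drawn, from left to right, this step is a Diels-Alder reaction of an azine with an alkene.

What are the two molecules? On the left stands `[cH:9]1[cH:4][n:8][n:6][cH:2][n:1]1`, the azine: a six-membered ring of three carbons and three nitrogens, running C9, C4, N8, N6, C2, N1 and back to C9. N8 and N6 are neighbours, C2 lies between N6 and N1, and C4 lies between C9 and N8. Each of the three ring carbons carries one hydrogen. Beside it stands `[CH2:5]=[C:3](C)SC`, the alkene, whose double bond is C3-C5. C5 is a methylene end, and C3 carries a methyl group and a methylthio group, the latter joined through sulfur.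

Which ring atoms react? C4 and C2, which face each other across the ring, with N8 and N6 on one side and C9 and N1 on the other. Which alkene carbon goes where? C3, the carbon with the two substituents, bonds to C4, and the methylene end C5 bonds to C2. Two bonds form: C4-C3 and C2-C5. No bond breaks outright. C3-C5 drops to a single bond. In the ring, C4-N8, N6-C2, C9-C4 and C2-N1 each drop to a single bond, while N8-N6 and C9-N1 each rise to a double bond.

What do you get? You get `CS[C@@:3]1(C)[CH2:5][C@@H:2]2[N:1]=[CH:9][C@H:4]1[N:8]=[N:6]2`, a bicyclic product. C4 and C2 are its bridgeheads, each bearing one hydrogen, and they are linked by three bridges of two atoms each: C3-C5, N8-N6 and C9-N1.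

Counted from the separated molecules: electronic energies, gas phase, geometries from B3LYP-D3(BJ)/def2-SVP throughout. This step's barrier is 22.4 kcal/mol at M06-2X/def2-TZVP and 22.6 kcal/mol at ωB97M-V/def2-TZVP: it moves by +0.2 kcal/mol. In its class, 221 steps computed alike, the same change comes to +0.3 kcal/mol in the median and to between -0.1 kcal/mol and +0.6 kcal/mol in eight of ten: this step lies inside that span. The class's median move, +0.3 kcal/mol, is small: what counts on a next step of this class computed alike is the allowance: the barrier at M06-2X/def2-TZVP with the median added came within 0.4 kcal/mol of the barrier at ωB97M-V/def2-TZVP in eight of ten or more of these steps. Tried on this step: 22.7 kcal/mol expected, 22.6 kcal/mol found at ωB97M-V/def2-TZVP: off by 0.1 kcal/mol, inside the allowance.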